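Notes to self, this reaction as drawn: `NC[CH:1]=[O:7].C[CH:8]([CH3:6])[CH3:5]>>C[CH:8]=[CH2:5].NC[CH:1]([OH:7])[CH3:6]`.

The forecaster thought this was a group transfer of the ene type running in the direction where a saturated alkane adds across a carbonyl. Reading the drawing: C1 is the carbonyl carbon of an aldehyde with an aminomethyl group on it, and C8 is the tertiary carbon of a branched alkane, bonded to the methyl carbon C6 and to C5, which carries H5. Two bonds form, C6-C1 and H5-O7, and two break, C8-C6 and C5-H5. C8-C5 rises to a double bond and C1-O7 drops to a single bond. The transition state has a ring of six atoms: O7, C1, C6, C8, C5 and H5.

The forecaster reasoned that nothing here would be activated. The forecaster argued that C5-H5 would be an ordinary strong bond because the alkane had no double bond to lend allylic character. The migrating group would be a methyl, and its carbon would have to pass through a five-coordinate and partly inverted arrangement bridging C8 and C1. The forecaster thought such a carbon migration should cost far more than a hydride shift because the methyl carbon had no tightly held nonbonding pair, a mistaken reason, since a migrating hydrogen has none either and the difference lies mainly in the directional bonding of the methyl carbon. Its orbitals were expected to point poorly toward C8 and C1 at once. The amino group should scarcely alter the electrophilicity of C1 because it would sit beyond C1 and out of conjugation with the carbonyl. The forecaster concluded that the barrier should be set by these costs with almost no help from the substituents. The forecaster judged that the energetics of the two sides should be close to neutral. The methyl carbon was expected to sit roughly midway between C8 and C1 at the transition state. The hydrogen was expected to move in concert and to sit nearer O7 than a fully broken bond to C5 would suggest. The forecaster concluded that the transition state should be central because both changes would be about midway and the energetics near neutral.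

Now the calculation. Partner A is `C[CH:8]([CH3:6])[CH3:5]`, which bears C5, C6, C8 and H5, and partner B is `NC[CH:1]=[O:7]`, which bears C1 and O7. On the computed surface, the path runs in one stage, with a single imaginary frequency of 962i cm-1 at the saddle point.

Before any energy, a note on conventions: what follows is electronic energy at ωB97M-V/def2-TZVP on geometries from B3LYP-D3(BJ)/def2-SVP in the gas phase wherever nothing else is named, with each barrier counted from the separated molecules. Where does the cost land? The electronic distortion energy of partner B at B3LYP-D3(BJ)/def2-SVP in the gas phase, 17.8 kcal/mol, is smaller than that of partner A, 98.5 kcal/mol. The 98.5 kcal/mol of electronic energy to distort partner A, the 17.8 kcal/mol of electronic energy to distort partner B and the electronic interaction energy of -26.2 kcal/mol between them add up to the barrier of 90.1 kcal/mol in electronic energy above the separated molecules at B3LYP-D3(BJ)/def2-SVP in the gas phase. For the frontier orbitals, the gap from the HOMO of partner A to the LUMO of partner B at B3LYP-D3(BJ)/def2-SVP, 7.9 eV, and the gap from the HOMO of partner B to the LUMO of partner A at B3LYP-D3(BJ)/def2-SVP, 8.0 eV, are about the same. The figure to carry away for this step is a barrier in electronic energy above the separated molecules at ωB97M-V/def2-TZVP//B3LYP-D3(BJ)/def2-SVP in the gas phase that comes to 98.2 kcal/mol. The blind forecast of 78.0 kcal/mol for the barrier in electronic energy above the separated molecules at ωB97M-V/def2-TZVP//B3LYP-D3(BJ)/def2-SVP in the gas phase came out 20.2 kcal/mol too low.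

Geometry next, beginning with the methyl carbon and its old partner. From C8-C6 measuring 1.53 Å at the reactant end of the path, the path reaches C8-C6 measuring 2.34 Å at the transition state. The forecast of 2.10 Å for C8-C6 came out 0.24 Å too short. On the new side of the methyl carbon, the saddle point has C6-C1 measuring 2.10 Å, and the product has C6-C1 measuring 1.53 Å at the product end of the path. For the hydrogen, the reactant has C5-H5 measuring 1.10 Å at the reactant end of the path, and the saddle point has C5-H5 measuring 1.21 Å at the transition state. On the oxygen side, the product has H5-O7 measuring 0.97 Å at the product end of the path, and the saddle point has H5-O7 measuring 1.41 Å at the transition state. The forecast of 1.30 Å for H5-O7 came out 0.11 Å too short.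

Now the motion across the saddle point. Of the stretching of the four forming and breaking bonds in the imaginary mode, H5-O7 makes up 58%, and of the stretching of the four forming and breaking bonds in the imaginary mode, C5-H5 makes up 30%. For the two carbon-carbon bonds, of the stretching of the four forming and breaking bonds in the imaginary mode, C6-C1 makes up 7%, and of the stretching of the four forming and breaking bonds in the imaginary mode, C8-C6 makes up 5%.

For how far the bonds have come, one more convention: charges are IAO charges and bond orders are Wiberg bond orders in the IAO basis, at B3LYP-D3(BJ)/def2-SVP. The bond order of H5-O7 at the transition state, 0.26, is smaller than that of C6-C1, 0.51, and the bond order of C5-H5 at the transition state, 0.61, is larger than that of C8-C6, 0.38. The remaining two bonds of the ring have a bond order of 1.29 for C8-C5 at the transition state and a bond order of 1.41 for C1-O7. As for charge, partner A has given up 0.23 e of charge at the transition state, and partner B has taken up 0.23 e of charge at the transition state. At the oxygen, the reactant has a charge of -0.38 e on O7 at the reactant end of the path, and the saddle point has a charge of -0.50 e on O7 at the transition state. In terms of progress, C8-C6 has made 62% of its change in bond order, and C6-C1 has made 51% of its change in bond order. For the hydrogen, C5-H5 has made 37% of its change in bond order, and H5-O7 has made 31% of its change in bond order. On average the four forming and breaking bonds stand at 45% of their change in bond order. As for where the saddle point sits, the blind forecast that the transition state would be central holds: the saddle point is central.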